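`C/[N:2]=[C:8](\c1ccc(C#N)cc1)[O:4][c:1]1ccccc1`

The bonds to be made and broken, C1-N2 and C1-O4, belong to the reaction `C/[N:2]=[C:8](\c1ccc(C#N)cc1)[O:4][c:1]1ccccc1>>C[N:2]([C:8](c1ccc(C#N)cc1)=[O:4])[c:1]1ccccc1`. As drawn, from left to right, this step is a Chapman rearrangement. The molecule on the left is an open-chain aryl imidate, and the molecule on the right, a tertiary amide, is an isomer of it; one molecule stands on each side, and neither carries a formal charge. The atoms O4, C8 and N2 form a chain of three with C8 at its centre. C1, a carbon of an unsubstituted phenyl ring, is bound to O4 on the left, and this C1-O4 bond breaks. On the right C1 is bound to N2 through the new bond C1-N2. O4 has two bonded neighbours on the left, C1 and C8, and only C8 on the right. O4-C8, a single bond on the left, rises to a double bond and is the carbonyl group of the amide. C8-N2, a double bond on the left, drops to a single bond and is the amide link. N2 bears a methyl group, which the left-hand structure draws trans to O4 across C8-N2. C8 bears a phenyl ring with a cyano group in the para position. N2 has two bonded neighbours on the left and three on the right, where C1 is the third. Everything here is at B3LYP-D3(BJ)/def2-SVP in the gas phase, the geometries and harmonic frequencies too; for both reaction energies the reactant side's energy is taken off the product side's: a difference between the reactant and the product, each at its lowest located minimum; throughout this class one molecule becomes another; each species counts as an ideal gas at 1 atm, 298.15 K. This step's reaction energy is -22.6 kcal/mol in electronic energy and -22.3 kcal/mol in free energy: a correction of +0.3 kcal/mol. The correction splits into +0.6 kcal/mol from zero-point energy and thermal enthalpy and -0.3 kcal/mol from the entropy term. Whatever the class, over 14,077 computed steps in which one molecule becomes another, the largest with 26 non-hydrogen atoms, around a median of 0.0 kcal/mol, four in five of the corrections lie from -1.7 kcal/mol to +2.8 kcal/mol; where no class is known, nothing is added to the electronic reaction energy; keep a margin of 2.8 kcal/mol. Among 151 counted steps of this class the median correction is +1.0 kcal/mol; +0.4 kcal/mol to +1.9 kcal/mol holds four in five; the step told here stands under that range. The finer rule puts the reaction energy in free energy of a further step of the class at its electronic reaction energy plus 1.0 kcal/mol, margin 0.9 kcal/mol (how far that range reaches from its median); neither margin says how accurate a reaction energy is at this level: each measures the spread of the correction. Here the rule by the count of molecules leaves -22.6 kcal/mol as it stands, and the calculation gives -22.3 kcal/mol: a gap of 0.3 kcal/mol, inside that rule's margin of 2.8 kcal/mol. The class's rule yields -22.6 kcal/mol plus 1.0 kcal/mol, that is -21.6 kcal/mol, and leaves 0.7 kcal/mol to the computed -22.3 kcal/mol: inside the class's margin of 0.9 kcal/mol; on this step the rule by the count of molecules is the closer of the two; since the class's margin is the longer side of the class's range, a step beyond the end nearer the median can still lie inside that margin.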